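How high is the barrier of this step, `CC(C)(C)c1[c:5]([O-:3])c(/C=N/NC(c2ccc(cc2)[N+](=O)[O-])=O)ccc1.C[CH2:8][Br:7]>>c1(ccc(cc1)[N+]([O-])=O)C(=O)N/N=C/c1cccc(C(C)(C)C)[c:5]1[O:3][CH2:8]C.[Br-:7]`?

Two bonds have to be named: O3-C8 forms and C8-Br7 breaks. In the substrate O3 sits on the ring carbon C5 and bears the negative charge. In the bromoethane C8 is the methylene carbon, bonded to Br7. On the product side O3 is bonded to C8, and Br7 stands alone as bromide. In kind, the step is a substitution of halide by an aryloxide.

One saddle point lies between these two sides, yet it can be quoted as several numbers, all correct. So your question splits in two. What kind of energy do you want the barrier in? And from where do you count it?

To fix terms, the zero is the separate molecules, with gas-phase electronic energy, if nothing else is said. OrbMol v2 (a neural network potential) supplied energies and coordinates. In the calculation the step carries a 5.4 kcal/mol barrier above the separate molecules, in electronic energy. A single initial conformer stands behind the barrier.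

Now go from the bare electronic energy to the next kind on hand, free energy. The treatment of low modes after Grimme gives each vibration an entropy between that of a harmonic oscillator and that of a free rotor, the softer the vibration the closer to the rotor, while zero-point energy and enthalpy stay harmonic. In free energy (Grimme's treatment of low modes, 298 K, 1 atm), the barrier from the separated molecules lies 13.7 kcal/mol higher than in electronic energy. What does the step carry on that scale? The computed figure is a 19.1 kcal/mol barrier above the separate molecules, in free energy.

Then the second half of your question. Two molecules offer two zeros: the pair apart, or the pair lying together at a minimum of its own. From the complex of the two partners the electronic barrier is 13.0 kcal/mol higher than from the separated molecules. The same saddle point carries an 18.4 kcal/mol barrier above the complex of the two partners, in electronic energy. On the free-energy scale it carries a 19.3 kcal/mol barrier above the partners' complex, in free energy. The potential was fitted to ωB97M-V with def2-TZVPD.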